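Reactant, with labels: `[H]/N=[CH:6]\[CH2:8][CH:1]=[O:5]`. Reading it end to end: C6 carries H6 and a double bond to the imine nitrogen, which has a hydrogen of its own. C8 is a methylene group bonded to both C6 and C1. C1 is the aldehyde carbon, with H1 on it and a double bond to O5. So the imine carbon and the aldehyde carbon each hold one hydrogen, with C8 between them.

Now the fork. Channel 1 as drawn: `[H]/N=[CH:6]\[CH2:8][CH:1]=[O:5]>>[O+:5]#[C-:1].N=[C:6]=[CH2:8].[H][H]`. Here C8-C1, C1-H1 and C6-H6 break, and H6-H1 forms. That makes three molecules: carbon monoxide `[C-]#[O+]`, the ketenimine `C=C=N` and dihydrogen `[H][H]`. At the saddle point of channel 1, five of the six named atoms form a ring, and a changing bond lies outside it.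

Channel 2 as drawn: `[H]/N=[CH:6]\[CH2:8][CH:1]=O>>N=[C:6]=[CH2:8].O=[CH2:1]`. Here C8-C1 and C6-H6 break, and C1-H6 forms. That makes two molecules: the same ketenimine and formaldehyde `[CH2:1]=O`, with the former H6 sitting on C1 in the product. At the saddle point of channel 2, the reacting atoms form a ring of four atoms. In both channels C8-C6 rises to a double bond, and in channel 1, C1-O5 rises to a triple bond as well.

The forecaster reasoned that H6-H1 would be costly to build between two hydrogens lying apart on the chain. It reasoned that C1 in channel 2 would accept H6 readily as a carbonyl carbon. It thought that C6 would readily become the central carbon of the ketenimine. The forecaster argued that fewer changing bonds would count in favour of channel 2. The forecaster expected that channel 2 would have the lower barrier, and it guessed a number for the gap.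

The energies are the RGD1 data set's own, at B3LYP-D3/TZVP; the set assigned each saddle point to its reaction with a trained classifier and reports no path followed from any of them at a DFT level; bond orders and charges are ours, at B3LYP-D3(BJ)/def2-SVP on the data set's geometries. Energies are given in electronic energy at B3LYP-D3/TZVP in the gas phase, unless something else is named, and a barrier is counted from the reactant as the data set optimised it on its own. The blind forecast that channel 2 would have the lower barrier holds: the barrier in electronic energy at B3LYP-D3/TZVP in the gas phase (above the reactant as the data set optimised it on its own) on channel 2, 76.7 kcal/mol, is lower than that on channel 1, 82.6 kcal/mol. On the size of the gap: the blind forecast of 12.0 kcal/mol for the gap by which channel 2 would lie below the other, both barriers taken in electronic energy at B3LYP-D3/TZVP in the gas phase (above the reactant as the data set optimised it on its own), came out 6.1 kcal/mol too large.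

Now the two saddle points, channel 1 to begin with. Its geometry shows H6-H1 at 0.88 Å and C1-H1 at 1.63 Å and C6-H6 at 1.59 Å and C8-C1 at 2.04 Å at the transition state of channel 1. Between the two bonds to carbon that carry the hydrogens, C6-H6 at the transition state of channel 1, 1.59 Å, is shorter than C1-H1, 1.63 Å. For the shares that come next, by bond order is meant the Wiberg bond order in the IAO basis, at B3LYP-D3(BJ)/def2-SVP on the data set's geometries. On the new bond and the carbon-carbon bond: H6-H1 has made 59% of its change in bond order at the transition state of channel 1, and C8-C1 has made 53% of its change in bond order. On the pair of bonds to hydrogen: C1-H1 has made 68% of its change in bond order, and C6-H6 has made 67% of its change in bond order.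

Over to the ring of four atoms. The optimised structure has C1-H6 at 1.25 Å and C6-H6 at 1.74 Å and C8-C1 at 1.67 Å at the transition state of channel 2. For the hydrogen between its two carbons, C6-H6 at the transition state of channel 2, 1.74 Å, is longer than C1-H6, 1.25 Å. In terms of bond order: C1-H6 has made 70% of its change in bond order at the transition state of channel 2, C6-H6 has made 79% of its change in bond order, and C8-C1 has made 24% of its change in bond order.

Setting the two barriers side by side, the barrier in electronic energy at B3LYP-D3/TZVP in the gas phase (above the reactant as the data set optimised it on its own) of channel 2 lies 5.9 kcal/mol below that of channel 1. No winner is named among these channels: the data set holds further channels from this reactant that are not told here.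

What sets the two saddle points apart comes next, one question at a time. Inside channel 1: at the transition state of channel 1, C1-H1 and C6-H6 are about equally far along. Inside channel 2: at the transition state of channel 2, C6-H6 is further along than C8-C1, and C1-H6 is further along than C8-C1 at the transition state of channel 2. As for where each saddle point stands between reactant and products, the transition state of channel 1 is late, and the transition state of channel 2 is central. Then the two product sides: the reaction energy in electronic energy at B3LYP-D3/TZVP in the gas phase (between the molecules of the two sides, each as the data set optimised it on its own) on channel 2, 28.8 kcal/mol, is lower than that on channel 1, 37.3 kcal/mol.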